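`C[C:7]([c:1]1[c:4]([cH:3]ccc1)-[n:8]1[c:2](c(C(=O)Nc2ccc3ccccc3n2)n[n:5]1)[CH3:9])=O`

Which groups sit beside the bond that moves, and how much does the turn cost? The moving part is N8-C4, the bond joining the benzene ring to the five-membered triazole ring, drawn here: `C[C:7]([c:1]1[c:4]([cH:3]ccc1)-[n:8]1[c:2](c(C(=O)Nc2ccc3ccccc3n2)n[n:5]1)[CH3:9])=O`. Of the four atoms beside the axis, N5 is bare, C2 bears a methyl group, C3 bears a hydrogen and C1 bears an acyl carbon. The step is a biaryl-type turn through the plane. Going through the plane brings C2 past C3 and N5 past C1. The passage with C2 facing C1 was not computed. The figures further on belong to the passage just described. Behind both energies and geometries stands a neural network potential, OrbMol v2.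

Before any number existed, the forecaster had only the drawing and the motion to go on. Seeing the acetyl group and the methyl group on the same general side, the forecaster reasoned that they would collide if the rings came together the wrong way, and placed the rings well away from flat, short of perpendicular, with weak conjugation tugging them slightly toward the plane. The forecaster then judged the flat form computed here the easier of the two, as the methyl group met only H3 and the acetyl group met N5, which carried a lone pair and no hydrogen. The five-membered ring splayed its substituents outward, which kept the methyl contact moderate, and the methyl group could rotate to ease it. The acetyl group could twist out of the benzene plane and set C7 near that lone pair, provided its oxygen stayed away. Angle bending at C4 and N8 was left to absorb the rest, with regained conjugation repaying a little. The forecaster compared the case to a biaryl with two ortho groups on opposite sides, softened by the five-membered geometry, and settled on a modest barrier.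

Here is what the calculation found, beginning with the turn itself. The twist about N8-C4 runs from about 65° through 2° at the saddle point to about 65°. The guess for the twist at the start, 72°, lay about 7° too wide. The dihedral angle C2-N8-C4-C1 is -176° at the saddle point. Now the two edges of the passage. On the edge where C2 faces C3, the closest contact at the saddle point is H9···H3 at 2.09 Å. At the saddle point, where N5 meets C1, N5···C7 is down to 2.56 Å. The frame around the bond comes next. At the saddle point the angle N5-N8-C4 comes to 117°; it is 120° in the form it leaves and 119° in the form it reaches. N8-C4 runs from 1.43 Å through 1.43 Å in the transition structure to 1.42 Å. The group joined through C7-C1 turns as well. The potential stands in for ωB97M-V/def2-TZVPD. Now the energy along the same path. Energies are gas-phase electronic energy, counted from the first minimum. The path crosses a saddle point 6.9 kcal/mol above the start. The path started from a single starting conformer. For the barrier the forecast came to 7.0 kcal/mol, 0.1 kcal/mol too high. End minus start is 0.3 kcal/mol, too little to call one the lower.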